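`[cH:1]1[cH:7][n:9][n:2][cH:3][n:5]1.[CH2:4]=[CH2:6]>>[CH:1]1=[N:5][C@@H:3]2[N:2]=[N:9][C@H:7]1[CH2:4][CH2:6]2`

`[cH:1]1[cH:7][n:9][n:2][cH:3][n:5]1.C[Se][CH:6]=[CH2:4]>>C[Se][C@H:6]1[C@@H:3]2[N:2]=[N:9][C@@H:7]([CH:1]=[N:5]2)[CH2:4]1`

The two reactions drawn here belong to one class: read from left to right, each is a Diels-Alder reaction of an azine with an alkene or allene.

The hydrogen member and the methylseleno member differ at one position, C6 of the alkene: it carries a hydrogen atom in the hydrogen member and a methylseleno group, bonded through selenium, in the methylseleno member. The alkene of the hydrogen member is ethene, and C4 carries two hydrogen atoms in both members. The partner in both is the same azine, a six-membered ring of three carbon atoms, C1, C3 and C7, and three nitrogen atoms, N2, N5 and N9, with N2 and N9 adjacent. In both members two new bonds form, C7-C4 and C3-C6, joining the alkene carbons C4 and C6 across the ring to C7 and C3. The changed group stands directly on C6, an atom of a forming bond. No bond breaks as drawn. C4-C6 drops to a single bond; N9-N2 and C1-N5 rise to double bonds; C7-N9, N2-C3, C3-N5 and C1-C7 drop to single bonds. Each product is a bicyclic molecule with C3 and C7 as bridgeheads, linked by three bridges of two atoms each: N9-N2, C1-N5 and C4-C6. In the product of the methylseleno member the group remains on C6, next to the bridgehead C3.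

The numbers compared are electronic energies in the gas phase; the geometries come from B3LYP-D3(BJ)/def2-SVP for both levels; for either member a barrier is the height above the separated molecules; a gap is called only where it is larger than 1.0 kcal/mol.

At B3LYP-D3(BJ)/def2-SVP, the hydrogen member has a barrier of 14.9 kcal/mol and the methylseleno member one of 16.5 kcal/mol, a gap of 1.6 kcal/mol with the hydrogen member as the lower.

For the hydrogen member the barrier at B3LYP-D3(BJ)/def2-TZVP is 17.8 kcal/mol, for the methylseleno member it is 20.2 kcal/mol: the two lie 2.4 kcal/mol apart, and the hydrogen member has the lower barrier.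

From B3LYP-D3(BJ)/def2-SVP to B3LYP-D3(BJ)/def2-TZVP the hydrogen member's barrier moves by +2.9 kcal/mol and the methylseleno member's by +3.7 kcal/mol; with its sign, as the methylseleno member's barrier less the hydrogen member's, the gap reads +1.6 kcal/mol and then +2.4 kcal/mol: a move of 0.8 kcal/mol.

Across 319 counted pairs of 277 reactions in this class, the same change of level moves a barrier by 4.3 kcal/mol in the median and a pair's gap by 0.7 kcal/mol, sizes without sign; eight of ten gaps move by 1.4 kcal/mol or less; where the gap is called at B3LYP-D3(BJ)/def2-SVP, in 193 pairs, the order holds at B3LYP-D3(BJ)/def2-TZVP in 151, turns in none and is too close to call in 42; the class's count takes in this pair too.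

If a further pair of this class is in question, the gap at B3LYP-D3(BJ)/def2-TZVP is usually found within 1.4 kcal/mol of the gap at B3LYP-D3(BJ)/def2-SVP; the barriers themselves move at least twice as far: 4.3 kcal/mol in the median against 0.7 kcal/mol; these numbers are on the change of level alone, not on how true either level is.

With 0.8 kcal/mol, the move of this pair's gap lies within the allowance of 1.4 kcal/mol; and the order stands: the lower barrier is the hydrogen member's at B3LYP-D3(BJ)/def2-SVP and at B3LYP-D3(BJ)/def2-TZVP.

How often such an estimate holds was counted on some computed cases of the class; for further cases it may hold less often.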